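Question: how high is the barrier of the rearrangement `COC/[CH:8]=[CH:3]/[CH2:4][O:1][C:5](C)=[CH2:6]>>COC[C@@H:8]([CH2:6][C:5](C)=[O:1])[CH:3]=[CH2:4]`, and which figures may all be quoted under that name?

Start from the reactant `[CH2:6]=[C:5](C)[O:1][CH2:4]/[CH:3]=[CH:8]/COC` as drawn. O1 links the methylene carbon C4 to C5, which carries a methyl group and the terminal methylene C6. On the allyl side, C3 is doubly bonded to C8, and C8 bears a methoxymethyl group. In the product `[CH2:4]=[CH:3][C@@H:8](COC)[CH2:6][C:5](C)=[O:1]`, C6-C8 is a new bond and O1-C4 is lost. C5-O1 rises to a double bond, giving a methyl ketone, and C4-C3 rises to a double bond. C6-C5 drops to a single bond, and C3-C8 drops to a single bond. The reacting atoms form a ring of six atoms at the transition state, in a chair shape.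

The forecaster reasoned that the unsubstituted parent of this rearrangement sets the scale for the barrier. It reasoned that the methyl group on C5 should stabilise the developing carbonyl, so the barrier should come out somewhat beneath the parent's. The methoxymethyl group on C8 was expected to change the barrier only slightly. For the reaction energy, the forecaster argued that the strong ketone carbonyl should make the step clearly exothermic. It expected the exchange of an internal alkene for a terminal one to take a little of that back.

On conventions, what follows is electronic energy at ωB97M-V/def2-TZVP on geometries from B3LYP-D3(BJ)/def2-SVP in the gas phase wherever nothing else is named, with each barrier counted from the reactant at its lowest located minimum. The saddle point then stands at a 32.7 kcal/mol barrier in electronic energy above the reactant at its lowest located minimum at ωB97M-V/def2-TZVP//B3LYP-D3(BJ)/def2-SVP in the gas phase. Concerning this height, the blind forecast of 27.0 kcal/mol for the barrier in electronic energy above the reactant at its lowest located minimum at ωB97M-V/def2-TZVP//B3LYP-D3(BJ)/def2-SVP in the gas phase lies 5.7 kcal/mol under the calculated value. Across the whole step the calculation finds a reaction energy in electronic energy between the separate, relaxed molecules of the two sides at ωB97M-V/def2-TZVP//B3LYP-D3(BJ)/def2-SVP in the gas phase that comes to -20.0 kcal/mol. The blind forecast of -19.0 kcal/mol for the reaction energy in electronic energy between the separate, relaxed molecules of the two sides at ωB97M-V/def2-TZVP//B3LYP-D3(BJ)/def2-SVP in the gas phase lies 1.0 kcal/mol over the calculated value and counts as a hit.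

Now the kind of energy. Zero-point energy is the vibrational energy that a molecule keeps even in its lowest vibrational state. Including it leads to a 31.5 kcal/mol barrier in electronic energy with zero-point energy above the reactant at its lowest located minimum at ωB97M-V/def2-TZVP//B3LYP-D3(BJ)/def2-SVP in the gas phase. Thermal terms lead on to a 31.0 kcal/mol barrier in enthalpy above the reactant at its lowest located minimum at ωB97M-V/def2-TZVP//B3LYP-D3(BJ)/def2-SVP in the gas phase. The next kind is a 32.8 kcal/mol barrier in free energy (harmonic, 1 atm) above the reactant at its lowest located minimum at ωB97M-V/def2-TZVP//B3LYP-D3(BJ)/def2-SVP in the gas phase. Treating the low modes differently yields a 32.2 kcal/mol barrier in free energy (low modes after Grimme, 1 atm) above the reactant at its lowest located minimum at ωB97M-V/def2-TZVP//B3LYP-D3(BJ)/def2-SVP in the gas phase. The other standard state leaves a 32.8 kcal/mol barrier in free energy (harmonic, 1 M) above the reactant at its lowest located minimum at ωB97M-V/def2-TZVP//B3LYP-D3(BJ)/def2-SVP in the gas phase.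

Next the level of theory: with the saddle point and the minima on both sides kept as optimised at B3LYP-D3(BJ)/def2-SVP, the barrier in electronic energy above the reactant at its lowest located minimum in the gas phase comes to 27.6 kcal/mol at B3LYP-D3(BJ)/def2-SVP, 30.5 kcal/mol at PBE0-D3(BJ)/def2-SVP, 29.3 kcal/mol at PBE0-D3(BJ)/def2-TZVP, 31.6 kcal/mol at ωB97X-D/6-311+G(d,p) and 32.7 kcal/mol at ωB97M-V/def2-TZVP.

The medium comes at the end. For acetonitrile, going from the gas phase to a conductor-like polarizable continuum model of acetonitrile at B3LYP-D3(BJ)/def2-SVP, in electronic energy, lowers the barrier, counted from the reactant at its lowest located minimum, by 1.4 kcal/mol, and going from the gas phase to the SMD (solvation model based on density) continuum model of acetonitrile at B3LYP-D3(BJ)/def2-SVP, in electronic energy, moves the barrier, counted from the reactant at its lowest located minimum, by 0.9 kcal/mol, which counts as about the same. For toluene, going from the gas phase to a conductor-like polarizable continuum model of toluene at B3LYP-D3(BJ)/def2-SVP, in electronic energy, moves the barrier, counted from the reactant at its lowest located minimum, by 0.8 kcal/mol, which counts as about the same, and going from the gas phase to the SMD (solvation model based on density) continuum model of toluene at B3LYP-D3(BJ)/def2-SVP, in electronic energy, moves the barrier, counted from the reactant at its lowest located minimum, by 0.4 kcal/mol, which counts as about the same.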